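How high is the barrier for the step `S(c1c(nc(NC(C)C)n[c:5]1[Cl:6])N1CCN(C)CC1)C.c1cccc[c:8]1[O-:2]>>c1([c:5]([O:2][c:8]2ccccc2)nc(nc1N1CCN(CC1)C)NC(C)C)SC.[Cl-:6]`, and what do its changing bonds look like at the saddle point?

On first sight of these structures, the forecaster reasoned that the ring nitrogens would carry the incoming negative charge and make C5 open to attack. Let us look at the drawing together before following that thought further. C5 is a carbon of a pyrimidine ring and bears Cl6. The ring also carries a methylthio group on the carbon next to C5, a methylpiperazinyl group and an isopropylamino group. The oxygen O2 of the phenoxide forms a new bond to C5, the C5-Cl6 bond breaks, and chloride leaves. The step is an attack of an anionic nucleophile at a halogen-bearing aromatic carbon.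

Yet the forecaster judged this ring to be far from electron-poor. It reasoned that the piperazinyl and isopropylamino groups would donate strongly into the ring. The methylthio group was thought to offer only modest help with the adjacent negative charge. The forecaster also judged phenoxide to be a soft, delocalised and rather weak nucleophile. It thought chloride only a moderate leaving group from an aromatic carbon. The forecaster assumed that the anion would first cling to the substrate, and that this attraction would count in full against the barrier. The forecaster concluded that these features would push the barrier above that of an unsubstituted chloropyrimidine.

Two bonds remained to be judged. The forecaster reasoned that a stabilised anion would have to come close before the ring accepted charge, so the oxygen should stand near C5 in the transition state. The forecaster expected C5-Cl6 to be clearly stretched there, with the departure of chloride assisting the step while remaining incomplete.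

Now let us turn to the calculation. The origin of both energies and geometries is a neural network potential named OrbMol v2. Barriers start from the complex of the two partners, as gas-phase electronic energy.

The energy question comes with a single answer: the step has a barrier of 10.0 kcal/mol. The blind guess of 23.0 kcal/mol for the barrier came out 13.0 kcal/mol too high. For the step as a whole, the calculation also has a reaction energy of -30.4 kcal/mol, from start to end of the path, the products staying together as one complex. A single conformer and arrangement of the partners was followed, and a lower one may exist.

Next we can look inside the transition state. GFN2-xTB supplied charges and Wiberg bond orders. The two bonds at the reacting carbon show a C5-O2 bond order of 0.40 at the transition state and a C5-Cl6 bond order of 0.90. The phenoxide part shows a C8-O2 bond order of 1.23.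

Let us take the lengths one bond at a time, beginning with the bond that forms. The computed structure has C5-O2 at 1.88 Å in the transition structure, set beside a C5-O2 separation of 1.36 Å in the path's last minimum. The blind forecast of 1.83 Å for C5-O2 in the transition structure ended up 0.05 Å too short.

Now take the bond that breaks. The reactant side has C5-Cl6 of length 1.74 Å at the reactant end of the path, and the saddle point has C5-Cl6 of length 1.78 Å at the transition state. The forecast of 2.15 Å for C5-Cl6 was 0.37 Å too long. The potential approximates ωB97M-V/def2-TZVPD. A fit to DFT on similar steps lowered the energy of the saddle point by three tenths of a kcal/mol.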